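`C1CC1[N+:2](=[CH2:8])[O-:3].CO[C:4]#[CH:1]`

Two new bonds have to be made in this reaction: C8-C1 forms and O3-C4 forms. No bond of either partner is cut outright. The whole change, with labels on the reacting atoms, is `C1CC1[N+:2](=[CH2:8])[O-:3].CO[C:4]#[CH:1]>>CO[C:4]1=[CH:1][CH2:8][N:2](C2CC2)[O:3]1`.

The one partner is `C1CC1[N+:2](=[CH2:8])[O-:3]`. Its nitrogen N2 carries a cyclopropyl group and a formal positive charge, is drawn with a double bond to the methylene carbon C8, and holds the oxygen O3, which carries the formal negative charge. The other partner is `CO[C:4]#[CH:1]`, an alkyne with a hydrogen on C1 and a methoxy group on C4. The methylene end of the three-atom unit meets the unsubstituted alkyne carbon, and the oxygen end meets the carbon that bears the methoxy group. In the product `CO[C:4]1=[CH:1][CH2:8][N:2](C2CC2)[O:3]1` these atoms make up a ring of five members, in which C8-N2 drops to a single bond and the triple bond C1-C4 is drawn as a double bond. The formal charges on N2 and O3 are gone in the product as drawn.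

The drawn structures leave several things open. How is the path shaped? Where on it does the transition state lie? How long are the two new bonds there, and how high is the barrier?

Two conventions come in at this place. On the electronic quantities, the charges are IAO charges and the bond orders are of Wiberg's kind, in the IAO basis. On the energies, barriers are counted from the complex of the two partners; unless something else is named they are given in electronic energy, in the gas phase, at B3LYP-D3(BJ)/def2-SVP.

As to the shape of the path, the path has a single stage. At the transition state the reacting atoms C8, N2, O3, C4 and C1 form a ring of five atoms.

The walk along the path begins at the reactant end, where the thing to look at is the distance between each pair of atoms that is to be joined. In the calculation, 1% into the stretch of the path in which the bonds change, the electronic energy at B3LYP-D3(BJ)/def2-SVP in the gas phase stands at 6.6 kcal/mol above the complex of the two partners; C8-C1 is 2.65 Å long (bond order 0.06), O3-C4 is 2.59 Å long (0.05).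

The next thing to look for is the top of the energy profile, with the same two distances and their bond orders. As computed, the transition state comes at 34% of the stretch of the path in which the bonds change. In terms of the bond changes, judged by how far the bond changes have come, the transition state is early. At that place, 34% into the stretch of the path in which the bonds change, the electronic energy at B3LYP-D3(BJ)/def2-SVP in the gas phase stands at 14.5 kcal/mol above the complex of the two partners; C8-C1 is 2.16 Å long (bond order 0.35), O3-C4 is 2.28 Å long (0.24).

How far along the path does each new bond reach the middle of its change? For the carbon-carbon bond, C8-C1 is half changed at 44% of the stretch of the path in which the bonds change. For the oxygen-carbon bond, O3-C4 is half changed at 60% of that stretch.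

What remains is the height of the barrier itself. The path's own level yields a barrier in electronic energy above the complex of the two partners at B3LYP-D3(BJ)/def2-SVP in the gas phase that comes to 14.5 kcal/mol. A single-point energy on the same geometries gives a barrier in electronic energy above the complex of the two partners at ωB97M-V/def2-TZVP//B3LYP-D3(BJ)/def2-SVP in the gas phase that comes to 17.5 kcal/mol.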